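`C/[CH:5]=[CH:7]/N.C[NH:3][CH:9]=O`

Four atoms make up the ring in which the bonds change at the saddle point of this step: N3 and C9 of the amide `CNC=O`, and C5 and C7 of the enamine `C/C=C/N`. The labelled reaction is `C/[CH:5]=[CH:7]/N.C[NH:3][CH:9]=O>>C[CH:5]([CH:7](N)[CH:9]=O)[NH:3]C`. In the amide, N3 carries a methyl group and is bonded to the formyl carbon C9. In the enamine, C5 carries a methyl group and C7 the amino group, and a double bond joins the two carbons. The product `C[NH:3][CH:5](C)[CH:7](N)[CH:9]=O` has the formyl group on C7 and the methylamino group on C5. Read off the drawn structures, two bonds form and one breaks. C9-C7 forms, N3-C5 forms, N3-C9 breaks, and C7-C5 drops to a single bond. The amide is thus opened and its two parts are placed on the neighbouring carbons of the former double bond, all in the same step.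

What the structures leave open is the height of the barrier. How high is it at the level that located the saddle point, and what do other levels give as single points on those optimised structures? As a convention for the discussion, the level is B3LYP-D3(BJ)/def2-SVP in the gas phase and the energies are given in electronic energy, unless something else is named; a barrier is counted from the separated molecules. For the geometry's own level, the result is a barrier of 54.4 kcal/mol in electronic energy above the separated molecules at B3LYP-D3(BJ)/def2-SVP in the gas phase.

The nearest relative by name is this level without its dispersion term, for which the calculation finds a barrier of 61.7 kcal/mol in electronic energy above the separated molecules at B3LYP/def2-SVP//B3LYP-D3(BJ)/def2-SVP in the gas phase. Stated as a shift, at B3LYP-D3(BJ)/def2-SVP, in electronic energy, the D3(BJ) dispersion term lowers the barrier, counted from the separated molecules, by 7.3 kcal/mol.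

Two levels with another basis set remain. The single points at the one taken up next yield a barrier of 57.6 kcal/mol in electronic energy above the separated molecules at M06-2X/def2-TZVP//B3LYP-D3(BJ)/def2-SVP in the gas phase. Against the geometry's own level, going from B3LYP-D3(BJ)/def2-SVP to M06-2X/def2-TZVP//B3LYP-D3(BJ)/def2-SVP, in electronic energy in the gas phase, raises the barrier, counted from the separated molecules, by 3.2 kcal/mol. The remaining level returns a barrier of 56.7 kcal/mol in electronic energy above the separated molecules at ωB97M-V/def2-TZVP//B3LYP-D3(BJ)/def2-SVP in the gas phase. What is shown here concerns these four levels and this saddle point alone, and for the remaining level going from B3LYP-D3(BJ)/def2-SVP to ωB97M-V/def2-TZVP//B3LYP-D3(BJ)/def2-SVP, in electronic energy in the gas phase, raises the barrier, counted from the separated molecules, by 2.3 kcal/mol.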